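In `C[C:1](=[O:4])[N:7]=[C:5]=[CH:8]C` the carbonyl carbon C1 bears a methyl group and the oxygen O4, and it is joined through a single bond to N7. N7 is doubly bonded to C5, and C5 is doubly bonded to C8, so the chain from N7 to C8 is a cumulated pair of double bonds. C8 carries one hydrogen and a methyl group. The product `C[C:1]1=[N+:7]=[C-:5][CH:8](C)[O:4]1` holds the same five labelled atoms in a ring, drawn with a positive formal charge on N7 and a negative one on C5. The whole change is written as `C[C:1](=[O:4])[N:7]=[C:5]=[CH:8]C>>C[C:1]1=[N+:7]=[C-:5][CH:8](C)[O:4]1`.

Reading the two drawings side by side gives the bookkeeping. One new bond is needed, and C8-O4 forms between the carbonyl oxygen and the methyl-bearing end of the cumulated chain. C8-C5 drops to a single bond, and C1-O4 drops to a single bond as well. C1-N7 rises to a double bond. No bond breaks outright, and no atom leaves the molecule. At the saddle point the reacting atoms form a ring of five atoms.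

The structures say which bonds change; they leave the energies open. How high is the climb to this saddle point? By how much does that number move when the level is changed while the geometries are kept? What is the part of the dispersion term in it? An energy needs a convention, which is set once: the level is B3LYP-D3(BJ)/def2-SVP in the gas phase and the energies are given in electronic energy, unless something else is named; a barrier is counted from the minimum at the reactant end of the path.

The shifts come before the barriers. On the matter of the dispersion correction, at B3LYP-D3(BJ)/def2-SVP, in electronic energy, the D3(BJ) dispersion term lowers the barrier, counted from the minimum at the reactant end of the path, by 1.1 kcal/mol. For the other change of level, the calculation finds that going from B3LYP-D3(BJ)/def2-SVP to M06-2X/def2-TZVP//B3LYP-D3(BJ)/def2-SVP, in electronic energy in the gas phase, moves the barrier, counted from the minimum at the reactant end of the path, by 0.2 kcal/mol, which counts as about the same.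

Now the barriers themselves: on the geometries optimised at B3LYP-D3(BJ)/def2-SVP, the saddle point's and those of the minima on both sides, the barrier in electronic energy above the minimum at the reactant end of the path in the gas phase comes to 42.7 kcal/mol at B3LYP-D3(BJ)/def2-SVP, 43.8 kcal/mol at B3LYP/def2-SVP and 42.5 kcal/mol at M06-2X/def2-TZVP.

The closing question is where the ring product lies relative to the open chain. At the geometry's own level the step has a reaction energy in electronic energy between the minima at the two ends of the path at B3LYP-D3(BJ)/def2-SVP in the gas phase that comes to 40.5 kcal/mol. With the dispersion term left out, the two ends of the path are separated by a reaction energy in electronic energy between the minima at the two ends of the path at B3LYP/def2-SVP//B3LYP-D3(BJ)/def2-SVP in the gas phase that comes to 41.5 kcal/mol. The third level yields a reaction energy in electronic energy between the minima at the two ends of the path at M06-2X/def2-TZVP//B3LYP-D3(BJ)/def2-SVP in the gas phase that comes to 37.3 kcal/mol.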